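One bond to make and one to break, and I read them off the drawing: `C[C@@:2]1([CH:3]=O)[CH:7]=[CH:9][CH:8]=[C:6]1c1ccccc1>>C[C:2]1=[C:6](c2ccccc2)[CH:8]=[CH:9][C@H:7]1[CH:3]=O`. C3-C7 forms. C3-C2 breaks. C3 is the formyl carbon. It starts on C2, the ring carbon that also carries the methyl group, and it ends on C7, the ring neighbour of C2. The ring has five carbons: C2, C7, C9, C8 and C6. The phenyl group stays on C6. I go round the ring next. C2-C6 rises to a double bond, and so does C9-C8. C7-C9 drops to a single bond, and so does C8-C6. As drawn, from left to right, this step is a [1,5]-sigmatropic shift of an acyl group around a cyclopentadiene ring.

Now I fix my structures. The saddle point and the minima on both sides were optimised at B3LYP-D3(BJ)/def2-SVP. Every other level I use is a single point on those structures. Two questions stay open for each level. How high is the barrier? What sign does the reaction energy take?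

For my bookkeeping, the setting, unless another is named: electronic energy, B3LYP-D3(BJ)/def2-SVP, the gas phase, with a barrier measured from the reactant at its lowest located minimum. The calculation finds a 15.2 kcal/mol barrier above the reactant at its lowest located minimum, in electronic energy at B3LYP-D3(BJ)/def2-SVP in the gas phase. Beside it I write a reaction energy that comes to 1.1 kcal/mol between the reactant and the product, each at its lowest located minimum, in electronic energy at B3LYP-D3(BJ)/def2-SVP in the gas phase. That pair is my reference.

I change one thing at a time. I begin with the basis set alone, and the dispersion term stays. This swap gives a 15.0 kcal/mol barrier above the reactant at its lowest located minimum, in electronic energy at B3LYP-D3(BJ)/6-31G(d)//B3LYP-D3(BJ)/def2-SVP in the gas phase. With it I note a reaction energy that comes to 0.8 kcal/mol between the reactant and the product, each at its lowest located minimum, in electronic energy at B3LYP-D3(BJ)/6-31G(d)//B3LYP-D3(BJ)/def2-SVP in the gas phase. Set against B3LYP-D3(BJ)/def2-SVP, B3LYP-D3(BJ)/6-31G(d)//B3LYP-D3(BJ)/def2-SVP moves the barrier, counted from the reactant at its lowest located minimum, by 0.2 kcal/mol: the two values count as about the same; both barriers are in electronic energy in the gas phase.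

Next I go back to the reference basis set and remove the dispersion term. Now I get a 14.0 kcal/mol barrier above the reactant at its lowest located minimum, in electronic energy at B3LYP/def2-SVP//B3LYP-D3(BJ)/def2-SVP in the gas phase. The two ends give a reaction energy that comes to -0.3 kcal/mol between the reactant and the product, each at its lowest located minimum, in electronic energy at B3LYP/def2-SVP//B3LYP-D3(BJ)/def2-SVP in the gas phase. Set against B3LYP-D3(BJ)/def2-SVP, B3LYP/def2-SVP//B3LYP-D3(BJ)/def2-SVP lowers the barrier, counted from the reactant at its lowest located minimum, by 1.2 kcal/mol; both barriers are in electronic energy in the gas phase.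

What happens with both changes made at once? The dispersion term is gone and the basis set is swapped. I write down a 13.7 kcal/mol barrier above the reactant at its lowest located minimum, in electronic energy at B3LYP/6-31G(d)//B3LYP-D3(BJ)/def2-SVP in the gas phase. The two ends now give a reaction energy that comes to -0.6 kcal/mol between the reactant and the product, each at its lowest located minimum, in electronic energy at B3LYP/6-31G(d)//B3LYP-D3(BJ)/def2-SVP in the gas phase. Set against B3LYP-D3(BJ)/def2-SVP, B3LYP/6-31G(d)//B3LYP-D3(BJ)/def2-SVP lowers the barrier, counted from the reactant at its lowest located minimum, by 1.5 kcal/mol; both barriers are in electronic energy in the gas phase.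

I move on to a different functional, on the reference basis set. The computed result is a 15.4 kcal/mol barrier above the reactant at its lowest located minimum, in electronic energy at ωB97X-D/def2-SVP//B3LYP-D3(BJ)/def2-SVP in the gas phase. Alongside I put a reaction energy that comes to 0.5 kcal/mol between the reactant and the product, each at its lowest located minimum, in electronic energy at ωB97X-D/def2-SVP//B3LYP-D3(BJ)/def2-SVP in the gas phase. Set against B3LYP-D3(BJ)/def2-SVP, ωB97X-D/def2-SVP//B3LYP-D3(BJ)/def2-SVP moves the barrier, counted from the reactant at its lowest located minimum, by 0.2 kcal/mol: the two values count as about the same; both barriers are in electronic energy in the gas phase.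

One level remains, and it differs from my reference in both functional and basis set. I take a 15.3 kcal/mol barrier above the reactant at its lowest located minimum, in electronic energy at ωB97M-V/def2-TZVP//B3LYP-D3(BJ)/def2-SVP in the gas phase. Its partner is a reaction energy that comes to 0.2 kcal/mol between the reactant and the product, each at its lowest located minimum, in electronic energy at ωB97M-V/def2-TZVP//B3LYP-D3(BJ)/def2-SVP in the gas phase. Set against B3LYP-D3(BJ)/def2-SVP, ωB97M-V/def2-TZVP//B3LYP-D3(BJ)/def2-SVP moves the barrier, counted from the reactant at its lowest located minimum, by 0.1 kcal/mol: the two values count as about the same; both barriers are in electronic energy in the gas phase.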